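`c1ccc(O[C:5]([CH:1]=[C:10]=[O:3])=[O:2])cc1.C[C:9]#[CH:8]>>C[c:9]1[c:10](=[O:3])[cH:1][c:5](Oc2ccccc2)[o:2][cH:8]1`

`C1CCC([C:5]([CH:1]=[C:10]=[O:3])=[O:2])C1.C[C:9]#[CH:8]>>C[c:9]1[c:10](=[O:3])[cH:1][c:5](C2CCCC2)[o:2][cH:8]1`

One class holds both reactions shown: taken from left to right as drawn, either one is a [4+2] cycloaddition of an alpha-oxoketene with an alkyne to a 4H-pyran-4-one.

The single change between the two reactions is the group on C5: the phenoxy member carries a phenoxy group there, bound through its oxygen, and the cyclopentyl member carries a cyclopentyl group, bound through a ring carbon. The left-hand side of each reaction holds two separate molecules. One is the open-chain oxoketene, in which C5 bears the carbonyl oxygen O2 and is singly bonded to C1, C1 is doubly bonded to C10, and C10 is doubly bonded to O3. The other is propyne, whose triple bond C8-C9 has a hydrogen on C8 and the methyl group on C9. The right-hand side of each reaction holds one molecule, built on a six-membered ring with one oxygen in the ring. Two new bonds appear in both members: O2-C8 forms and C10-C9 forms, and these close the ring. No atom pair loses its bond outright. O2-C5 drops to a single bond, C1-C10 drops to a single bond, and C8-C9, triple on the left, is a double bond on the right. C5-C1 rises to a double bond. The changed group stands on C5 on both sides, and C5 is itself an atom whose bonds change, through O2-C5 and C5-C1. C5 is next to O2, which takes the new bond to C8. C1 stands between C5 and C10, one end of the other new bond.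

The four numbers rest on the structures optimised in the gas phase; one definition serves both members: right-hand side less left-hand side, taken between the separate, relaxed molecules of the two sides; what is compared throughout is the electronic reaction energy at B3LYP-D3(BJ)/def2-SVP; a difference of 1.0 kcal/mol or less is too close to call; above that, the lower reaction energy is the more negative or less positive one.

In the gas phase, -49.6 kcal/mol is computed as the reaction energy of the phenoxy member, -62.3 kcal/mol as that of the cyclopentyl member: a difference of 12.7 kcal/mol, and the cyclopentyl member lies lower.

Taken in a conductor-like polarizable continuum model of toluene, the reaction energy is -49.4 kcal/mol in the phenoxy member's case and -61.7 kcal/mol in the cyclopentyl member's; the cyclopentyl member's reaction energy is the lower of the two, by 12.3 kcal/mol.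

The difference, the cyclopentyl member's reaction energy less the phenoxy member's, is itself a reaction energy: that of a formal exchange, the cyclopentyl member's reaction run forwards and the phenoxy member's run backwards.

The phenoxy member's reaction energy shifts by +0.2 kcal/mol between the gas phase and the conductor-like model of toluene; the cyclopentyl member's shifts by +0.6 kcal/mol; the difference reads -12.7 kcal/mol in the gas phase and -12.3 kcal/mol in the conductor-like model of toluene and so changes by 0.4 kcal/mol.

From 229 reactions of this class 333 pairs were formed and counted: the median shift of a reaction energy is 0.6 kcal/mol in size, the median change of a difference 0.2 kcal/mol; eight in ten differences change by 0.5 kcal/mol or less; 217 pairs can be ranked in the gas phase, and in the conductor-like model of toluene the ranking is unchanged in 207, reversed in none and lost, as too close, in 10; that count includes this pair.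

If a further pair from the class is to be judged, the difference in the gas phase is kept as the estimate in the conductor-like model of toluene, with 0.5 kcal/mol either way covering eight cases out of ten; of the 217 ranked pairs the ranking survives in 207; the 0.2 kcal/mol of a difference compares with 0.6 kcal/mol for a reaction energy on its own: at least double; whether the continuum model is right in itself, these counts do not say.

This pair: a change of 0.4 kcal/mol in the difference, within the 0.5 kcal/mol that covers eight pairs in ten; the ranking is the same both times: the cyclopentyl member lies lower in the gas phase and in the conductor-like model of toluene.

How often such an estimate holds was counted on some computed cases of the class; for further cases it may hold less often.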